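At the reactant end of the path two separate molecules lie side by side: `C/[CH:2]=[N+:3](/C)[O-:1]`, in which the oxygen O1 carries a formal negative charge and the nitrogen N3 a formal positive one, and `C[C:9]([N+](=O)[O-])=[CH2:4]`, an alkene whose carbon C9 bears a methyl group and a nitro group while C4 is a plain methylene end. The product is `C[C@H:2]1[N:3](C)[O:1][CH2:4][C@@:9]1(C)[N+](=O)[O-]`, a saturated ring of five atoms made up of O1, N3, C2, C9 and C4. Reading the two sides against each other gives the list of changes. Two bonds form: C2-C9 is a new bond between carbon atoms, and O1-C4 is a new bond between oxygen and the methylene carbon. The bond C2-N3 drops to a single bond, and C9-C4 drops to a single bond as well. The formal charges on N3 and O1 are gone in the product. At the transition state the reacting atoms form a ring of five atoms, and the arrangement is exo.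

The drawn structures leave several things open. Where on the path does the transition state lie? How long are the two new bonds there, and what bond orders do they have? Do the bond changes come in one stage or in several? How high is the barrier?

Two conventions are needed for what comes next. For the bonding, charges are IAO charges and bond orders are Wiberg bond orders in the IAO basis. For the energies, barriers are counted from the complex of the two partners; unless something else is named they are given in electronic energy, in the gas phase, at B3LYP-D3(BJ)/def2-SVP.

As for the course of the changes, along the path the bonds change in one stage. On the location of the saddle point, the transition state comes at 50% of the stretch of the path in which the bonds change, and judged by how far the bond changes have come, the transition state is central. The things to look at in the molecule at this place are the two gaps that the ring has yet to close, one between C2 and C9 and one between O1 and C4. In the calculation, 50% into the stretch of the path in which the bonds change, the electronic energy at B3LYP-D3(BJ)/def2-SVP in the gas phase stands at 15.2 kcal/mol above the complex of the two partners; C2-C9 is 2.34 Å long (bond order 0.30), O1-C4 is 1.86 Å long (0.52). Each of the new bonds also has a mark of its own on the path: C2-C9 reaches half of its change at 65% of the stretch of the path in which the bonds change, and O1-C4 reaches half of its change at 49% of that stretch.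

The energy at the top of the path is the barrier of the step, which the optimised structures give as a barrier in electronic energy above the complex of the two partners at B3LYP-D3(BJ)/def2-SVP in the gas phase that comes to 15.2 kcal/mol. Single-point energies on the same geometries yield a barrier in electronic energy above the complex of the two partners at ωB97M-V/def2-TZVP//B3LYP-D3(BJ)/def2-SVP in the gas phase that comes to 17.4 kcal/mol.

What remains is the product end of the stretch. The questions there are what lengths the two ring bonds have reached and where the energy stands with respect to the starting complex. The computed path has this to say: 99% into the stretch of the path in which the bonds change, the electronic energy at B3LYP-D3(BJ)/def2-SVP in the gas phase stands at 10.6 kcal/mol below the complex of the two partners; C2-C9 is 1.71 Å long (bond order 0.86), O1-C4 is 1.46 Å long (0.93).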